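Which bonds have to be made and broken in `CS[c:8]1o[cH:7][cH:2][cH:9]1.C1CC1[CH:4]=[O:5]>>CS[C@@:8]12O[C@@H:7]([CH:2]=[CH:9]1)[O:5][C@H:4]2C1CC1`, and what does the calculation say of its barrier?

The step drawn here, read from left to right, is a hetero-Diels-Alder reaction of a diene with a heterodienophile.

Two bonds have to be made: C8-C4 forms between the two molecules, and C7-O5 forms as well. The diene is the furan ring of `CS[c:8]1[cH:9][cH:2][cH:7]o1`, its four carbons running C8, C9, C2, C7, with the ring oxygen linking C8 to C7. C8 carries the methylthio group, while C7 and the inner carbons C9 and C2 carry one hydrogen each. The heterodienophile is the aldehyde `[O:5]=[CH:4]C1CC1`: its carbonyl carbon C4 carries a hydrogen and the cyclopropyl group, and its carbonyl oxygen is O5. At the transition state the reacting atoms form a ring of six atoms, endo with cyclopropyl as the reference group. C4-O5 drops to a single bond, C8-C9 drops to a single bond, C2-C7 drops to a single bond, and C9-C2 rises to a double bond. In `CS[C@@:8]12[CH:9]=[CH:2][C@@H:7]([O:5][C@H:4]1C1CC1)O2` the ring oxygen bridges C8 and C7, which now bear C4 and O5 respectively, and O5 links C7 to C4.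

Both barriers count from the separated molecules, at B3LYP-D3(BJ)/def2-SVP in the gas phase, with geometries and harmonic frequencies of that level; in this class two molecules meet at the saddle point. The zero-point energy is the vibrational energy left at absolute zero; the saddle point's share less the starting point's is added to the electronic barrier. +1.4 kcal/mol: that is the correction of this step, whose barrier is 26.8 kcal/mol in electronic energy and 28.2 kcal/mol with zero-point energy. In the 630 steps counted for this class the median correction is +2.0 kcal/mol, four in five from +1.4 kcal/mol to +2.5 kcal/mol; this step's correction lies at the lower end of that range. A margin of 0.6 kcal/mol around the electronic barrier plus 2.0 kcal/mol took in at least four in five of these steps: keep it for a further step. The rule's answer for this step is 28.8 kcal/mol, the calculated barrier 28.2 kcal/mol; they part by 0.6 kcal/mol: inside the margin.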